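What happens to the atoms when these two molecules meet, and what does each reacting atom carry into the new structure?

Let us start with the groups that sit on the reacting atoms in the drawing: `CC(=O)[N-:2][N+:4](C)=[CH2:9].CC(=O)O[CH:3]=[CH2:7]>>CC(=O)O[C@@H:3]1[N:2](C(C)=O)[N:4](C)[CH2:9][CH2:7]1`. The step drawn here, read from left to right, is a 1,3-dipolar cycloaddition of an azomethine imine to an alkene.

Take the azomethine imine, `[CH2:9]=[N+:4](C)[N-:2]C(C)=O`. Its reacting atoms are N2, N4 and C9, in a row. N2 carries a formal negative charge and an acetyl group, so a carbonyl carbon stands right next to it. N4 carries a formal positive charge and a methyl group; it is bonded to N2 on one side and doubly bonded to C9 on the other. C9 is a methylene end with two hydrogens and no other substituent.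

Now the alkene, `[CH2:7]=[CH:3]OC(C)=O`. C3 carries one hydrogen and the oxygen of an acetoxy group, and it is doubly bonded to C7. C7 is a methylene end with two hydrogens.

Two bonds form. C9-C7 joins the two methylene ends, and N2-C3 joins the negatively charged nitrogen to the carbon that bears the acetoxy oxygen. C9-N4 drops to a single bond, and C7-C3 drops to a single bond.

The product, `CC(=O)O[C@H:3]1[CH2:7][CH2:9][N:4](C)[N:2]1C(C)=O`, has a new saturated five-membered ring with N2 and N4 adjacent in it and no formal charges. N2 now bears the acetyl group and C3, N4 the methyl group, and C3 is a stereocentre that holds the acetoxy group. The transition state of this step has the endo shape.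

Geometries from B3LYP-D3(BJ)/def2-SVP; on them electronic energies in the gas phase, barriers from the separated molecules. From B3LYP/def2-SVP to B3LYP-D3(BJ)/def2-SVP this step's barrier goes from 16.2 kcal/mol to 6.0 kcal/mol: by -10.2 kcal/mol. For that change the class's median is -9.6 kcal/mol over 95 steps computed alike; eight of ten lie between -10.3 kcal/mol and -8.2 kcal/mol; this step lies inside that span. What to allow for on a next step of this class computed alike: 1.4 kcal/mol around the barrier at B3LYP/def2-SVP with the class's median added, as in eight of ten or more of these steps. On this step itself 16.2 kcal/mol with the median added gives 6.6 kcal/mol, 0.6 kcal/mol from the 6.0 kcal/mol at B3LYP-D3(BJ)/def2-SVP: within that allowance. This step's barrier is better taken from ωB97M-V/def2-TZVP, which on the same geometries gives 14.5 kcal/mol.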